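Student: How high is the barrier for this ring to give up carbon monoxide, and which number should I quote?

Tutor: Let us begin with the drawing, `C[C:9]1=[C:1](c2cccc([N+](=O)[O-])c2)[N:4](C)[C:8](=[O:6])[C:7]1=O`. C8 carries O6 as a carbonyl oxygen and sits between N4, which bears a methyl group, and C7, which carries a carbonyl oxygen of its own. C7 is bonded to C9, which bears a methyl group. C9 is double-bonded to C1, and C1 bears a nitrophenyl group and is bonded to N4. The ring has five atoms. The whole step, drawn with its labels, is `C[C:9]1=[C:1](c2cccc([N+](=O)[O-])c2)[N:4](C)[C:8](=[O:6])[C:7]1=O>>C[C:9](/[C:1](c1cccc([N+](=O)[O-])c1)=[N:4]/C)=[C:7]=O.[C-:8]#[O+:6]`. As drawn, from left to right, this step is a loss of carbon monoxide from a pyrrole-2,3-dione to an imidoylketene.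

The drawing tells you what must change. N4-C8 and C8-C7 break, and C8 leaves with O6 as carbon monoxide. N4-C1 rises to a double bond, C7-C9 rises to a double bond, and C9-C1 drops to a single bond.

The forecaster reasoned that both ring bonds to C8 would break in one concerted motion. It reasoned, mistakenly, that the lone pair on N4 would loosen the bond to C8; in fact this amide lone pair strengthens that bond by donating into the carbonyl. The forecaster argued that the neighbouring carbonyl carbons C7 and C8 would be destabilising, and that relieving this arrangement would lower the cost. It reasoned that breaking two sigma bonds at once would cost energy, and that the triple bond of carbon monoxide and the conjugated product should help. The forecaster expected the products to lie above the reactant on a purely electronic scale. It reasoned that one carbon-carbon bond and one carbon-nitrogen bond would be traded for a ketene, an imine and the extra pi bond of carbon monoxide.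

Now for the height of the climb. The level is ωB97M-V/def2-TZVP//B3LYP-D3(BJ)/def2-SVP in the gas phase and the energies are given in electronic energy, unless something else is named; a barrier is counted from the reactant at its lowest located minimum. For this saddle point the calculation gives a 47.2 kcal/mol barrier in electronic energy above the reactant at its lowest located minimum at ωB97M-V/def2-TZVP//B3LYP-D3(BJ)/def2-SVP in the gas phase. The blind forecast of 35.0 kcal/mol for the barrier in electronic energy above the reactant at its lowest located minimum at ωB97M-V/def2-TZVP//B3LYP-D3(BJ)/def2-SVP in the gas phase came out 12.2 kcal/mol too low.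

That is one way of quoting this saddle point. Let us go through the kinds of energy in turn, starting from the bare electronic energy. Next comes a 43.7 kcal/mol barrier in electronic energy with zero-point energy above the reactant at its lowest located minimum at ωB97M-V/def2-TZVP//B3LYP-D3(BJ)/def2-SVP in the gas phase. Enthalpy brings a 44.5 kcal/mol barrier in enthalpy above the reactant at its lowest located minimum at ωB97M-V/def2-TZVP//B3LYP-D3(BJ)/def2-SVP in the gas phase. Free energy then appears as a 42.2 kcal/mol barrier in free energy (harmonic, 1 atm) above the reactant at its lowest located minimum at ωB97M-V/def2-TZVP//B3LYP-D3(BJ)/def2-SVP in the gas phase. The low modes, treated after Grimme, give a 42.7 kcal/mol barrier in free energy (low modes after Grimme, 1 atm) above the reactant at its lowest located minimum at ωB97M-V/def2-TZVP//B3LYP-D3(BJ)/def2-SVP in the gas phase.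

The standard state of a free energy for a dissolved species is its reference concentration, unit molarity, from which the free energy is counted. On that standard state the harmonic treatment gives a 42.2 kcal/mol barrier in free energy (harmonic, 1 M) above the reactant at its lowest located minimum at ωB97M-V/def2-TZVP//B3LYP-D3(BJ)/def2-SVP in the gas phase. The low modes after Grimme give, on that state, a 42.7 kcal/mol barrier in free energy (low modes after Grimme, 1 M) above the reactant at its lowest located minimum at ωB97M-V/def2-TZVP//B3LYP-D3(BJ)/def2-SVP in the gas phase.

Now keep the geometries and change the method of the energy. On the geometries optimised at B3LYP-D3(BJ)/def2-SVP, the saddle point's and those of the minima on both sides, the barrier in electronic energy above the reactant at its lowest located minimum in the gas phase comes to 50.0 kcal/mol at B3LYP-D3(BJ)/def2-SVP, 47.1 kcal/mol at B3LYP-D3(BJ)/6-31G(d), 57.9 kcal/mol at PBE0-D3(BJ)/def2-SVP, 56.1 kcal/mol at ωB97X-D/def2-SVP and 47.2 kcal/mol at ωB97M-V/def2-TZVP. Take the functional of the geometry with another basis set: set against B3LYP-D3(BJ)/def2-SVP, B3LYP-D3(BJ)/6-31G(d)//B3LYP-D3(BJ)/def2-SVP lowers the barrier, counted from the reactant at its lowest located minimum, by 2.9 kcal/mol, both in electronic energy in the gas phase. Two other functionals come next. Set against B3LYP-D3(BJ)/def2-SVP, PBE0-D3(BJ)/def2-SVP//B3LYP-D3(BJ)/def2-SVP raises the barrier, counted from the reactant at its lowest located minimum, by 7.9 kcal/mol, both in electronic energy in the gas phase. Set against B3LYP-D3(BJ)/def2-SVP, ωB97X-D/def2-SVP//B3LYP-D3(BJ)/def2-SVP raises the barrier, counted from the reactant at its lowest located minimum, by 6.1 kcal/mol, both in electronic energy in the gas phase.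

Last comes where the step leads. The step has a reaction energy in electronic energy between the minima at the two ends of the path at ωB97M-V/def2-TZVP//B3LYP-D3(BJ)/def2-SVP in the gas phase that comes to 31.3 kcal/mol. It also has a reaction energy in electronic energy between the separate, relaxed molecules of the two sides at ωB97M-V/def2-TZVP//B3LYP-D3(BJ)/def2-SVP in the gas phase that comes to 31.5 kcal/mol. The path shows a reaction energy in electronic energy between the minima at the two ends of the path at B3LYP-D3(BJ)/def2-SVP in the gas phase that comes to 40.4 kcal/mol. The blind forecast of 10.0 kcal/mol for the reaction energy in electronic energy between the separate, relaxed molecules of the two sides at ωB97M-V/def2-TZVP//B3LYP-D3(BJ)/def2-SVP in the gas phase came out 21.5 kcal/mol too low.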